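`CCC[N+:6]([B-:4](F)(F)[CH2:9][CH:8]=[CH2:7])=[CH2:2]>>CCC[N:6]([B:4](F)F)[CH2:2][CH2:7][CH:8]=[CH2:9]`

`COC(=O)C[N+:6]([B-:4](F)(F)[CH2:9][CH:8]=[CH2:7])=[CH2:2]>>COC(=O)C[N:6]([B:4](F)F)[CH2:2][CH2:7][CH:8]=[CH2:9]`

Read from left to right, both reactions drawn here are of one class: each is a transfer of the allyl group from boron to the imine carbon within the adduct of an allylborane with an imine, over a ring of six, giving an aminoborane.

The single change between the two structures is the group on N6: a propyl group in the propyl member, a methylene carrying a methyl ester in the (methoxycarbonyl)methyl member. Everything else is drawn alike. Each reactant has N6 double-bonded to the methylene carbon C2, with a formal plus charge, and single-bonded to B4, with a formal minus charge. B4 also carries two fluorines and the allyl chain, attached through C9; C8 links C9 to the terminal alkene carbon C7. For both members, C7-C2 forms and C9-B4 breaks. In the same step C8-C9 rises to a double bond, C7-C8 drops to a single bond and N6-C2 drops to a single bond. The ring runs C2, N6, B4, C9, C8, C7. The changed group is outside that ring, attached directly to N6, which stands between C2 and B4: next to one end of the forming bond and one end of the breaking bond. In the (methoxycarbonyl)methyl member, one methylene separates the ester carbon from N6. Each product is a neutral aminoborane: N6 has single bonds to its group, B4 and C2, B4 keeps both fluorines, and C2 now carries the chain C7, C8, C9, ending in a terminal alkene.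

The numbers compared are electronic energies at B3LYP-D3(BJ)/def2-SVP; a gap is called only where it is larger than 1.0 kcal/mol; a barrier means, for both members, the height above the reactant at its lowest located minimum; the geometries come from the gas phase for both media.

In the gas phase, the propyl member has a barrier of 5.8 kcal/mol and the (methoxycarbonyl)methyl member one of 4.4 kcal/mol: the two lie 1.4 kcal/mol apart, and the (methoxycarbonyl)methyl member has the lower barrier.

In a conductor-like polarizable continuum model of toluene the calculation gives 6.8 kcal/mol for the propyl member and 5.1 kcal/mol for the (methoxycarbonyl)methyl member; between the two lies a gap of 1.7 kcal/mol, the (methoxycarbonyl)methyl member being the lower.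

From the gas phase to the conductor-like model of toluene the propyl member's barrier moves by +1.0 kcal/mol and the (methoxycarbonyl)methyl member's by +0.7 kcal/mol; the gap, the (methoxycarbonyl)methyl member's barrier less the propyl member's, goes from -1.4 kcal/mol to -1.7 kcal/mol: a move of 0.3 kcal/mol.

Across 182 counted pairs of 134 reactions in this class, a gap moves by 0.3 kcal/mol in the median where a barrier moves by 1.1 kcal/mol (sizes alone), and by 0.6 kcal/mol or less in eight pairs of ten; 117 of the pairs have a gap that is called in the gas phase: in the conductor-like model of toluene the order is kept in 110 of these, turned round in none and too close to call in 7; the class's count takes in this pair too.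

As for a further pair of this class, the gap in the gas phase carries over to the conductor-like model of toluene as it is, within 0.6 kcal/mol in eight cases of ten; against a gap's 0.3 kcal/mol, a barrier's own median move is 1.1 kcal/mol: twice as much or more; none of these numbers says how accurate the continuum model is.

For this pair the gap's move is 0.3 kcal/mol: within the 0.6 kcal/mol that covers eight cases of ten; and the order stands: the lower barrier is the (methoxycarbonyl)methyl member's in the gas phase and in the conductor-like model of toluene.

How often such an estimate holds was counted on some computed cases of the class; for further cases it may hold less often.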